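`C[N+:7](=[CH2:2])[CH-:5]/[CH:4]=[C:3](/c1cccc([N+](=O)[O-])c1)[CH3:8]`

The single change sits on C3: one structure carries a 3-nitrophenyl group there, the other an ethoxycarbonyl group, and the rest of the two structures is alike. The 3-nitrophenyl member reacts as `C[N+:7](=[CH2:2])[CH-:5]/[CH:4]=[C:3](/c1cccc([N+](=O)[O-])c1)[CH3:8]>>C[N:7]([CH3:2])/[CH:5]=[CH:4]\[C:3](c1cccc([N+](=O)[O-])c1)=[CH2:8]`. The ethoxycarbonyl member reacts as `CCOC(=O)/[C:3](=[CH:4]/[CH-:5][N+:7](C)=[CH2:2])[CH3:8]>>CCOC(=O)[C:3](/[CH:4]=[CH:5]\[N:7](C)[CH3:2])=[CH2:8]`.

Reading the drawings, H8 leaves C8 and arrives at C2: H8-C8 breaks and H8-C2 forms. The varied group stands on C3, and C3 is joined to C8, the carbon that gives up H8. C2 lies at the other end of the chain, beyond C4, C5 and N7. Along that chain, C8-C3 rises to a double bond, C3-C4 drops to a single bond, C4-C5 rises to a double bond and N7-C2 drops to a single bond. The varied group therefore sits next to an atom that loses a bond, and on an atom whose own bonds are redrawn.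

What does the exchange on C3 do to the barrier? The setting, unless another is named: electronic energy, ωB97M-V/def2-TZVP//B3LYP-D3(BJ)/def2-SVP, the gas phase, with a barrier measured from the minimum at the reactant end of the path. In the calculation, from the 3-nitrophenyl member to the ethoxycarbonyl member the barrier in electronic energy above the minimum at the reactant end of the path at ωB97M-V/def2-TZVP//B3LYP-D3(BJ)/def2-SVP in the gas phase goes up by 1.4 kcal/mol, from 5.1 kcal/mol to 6.5 kcal/mol.

The next thing to look at is the transition state of each member. By bond order is meant the Wiberg bond order in the IAO basis, by charge the IAO charge, at B3LYP-D3(BJ)/def2-SVP. The group stands on C3, joined to C8. The next bond to ask about is H8-C8, with H8-C2 beside it. How do these two compare within each member? H8-C8 and H8-C2 are about equally far along at the transition state of the 3-nitrophenyl member, and H8-C8 and H8-C2 are about equally far along at the transition state of the ethoxycarbonyl member.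

Where on the path do these saddle points lie? Here the transition state is early in both members.

How do the two members compare at H8 itself? The two members are about the same in the share of its change in bond order that H8-C2 has made, the share of its change in bond order that H8-C8 has made and the charge on H8, all at the transition state.

What charges sit on the two carbons that share H8? The calculation finds C8 with a charge of -0.37 e at the transition state of the 3-nitrophenyl member and C8 with a charge of -0.35 e at the transition state of the ethoxycarbonyl member. At the receiving carbon, the charge on C2 at the transition state of the ethoxycarbonyl member, -0.26 e, is more positive than that at the transition state of the 3-nitrophenyl member, -0.29 e.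

Where does the step end? In both drawn products the former H8 is bonded to C2, and N7 carries two methyl groups. Computed, the reaction energy in electronic energy between the minima at the two ends of the path at ωB97M-V/def2-TZVP//B3LYP-D3(BJ)/def2-SVP in the gas phase for the 3-nitrophenyl member, -25.3 kcal/mol, is lower than that for the ethoxycarbonyl member, -20.7 kcal/mol.

One more pair of barriers remains. The calculation gives a barrier for the 3-nitrophenyl member of 3.3 kcal/mol in electronic energy above the minimum at the reactant end of the path at B3LYP-D3(BJ)/def2-SVP in the gas phase. Beside it stands a barrier for the ethoxycarbonyl member of 4.5 kcal/mol in electronic energy above the minimum at the reactant end of the path at B3LYP-D3(BJ)/def2-SVP in the gas phase.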